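In `C[C@@H:9]([OH:8])[CH2:4][O:1]N>>C[C@H:9]([O:1]N)[CH2:4][OH:8]`, C9-O1 and C4-O8 form while C9-O8 and C4-O1 break. A class here gathers steps in which the same bonds change; in this step two carbon-oxygen bonds form and two carbon-oxygen bonds break; its fellow members are steps that start from one molecule, from two public data sets, recomputed here. The class takes in which changing bonds share an atom and leaves out all else in a structure; in size the members go up to 9 non-hydrogen atoms. The reactant is one uncharged open-chain molecule with a backbone of three carbons. At one end stands a methyl group, bonded to C9, which bears one hydrogen and the hydroxyl oxygen O8; this carbon is a secondary alcohol centre and a stereocentre. Beside it lies the methylene carbon C4, which bears two hydrogens and O1. O1 links C4 to an amino nitrogen, and this oxygen with its amino group makes up an aminooxy group. The reacting carbons C9 and C4 are directly bonded, and each bears one of the two reacting oxygens. At the saddle point C9, O1, C4 and O8 form a ring of four atoms. In the product, the new C9-O1 bond places the aminooxy group on the secondary carbon, and the new C4-O8 bond places the hydroxyl group on the methylene carbon, now a primary alcohol centre. The stereocentre at C9 is drawn with opposite handedness, O1 standing in the place of O8. Both barriers are electronic energies in the gas phase, counted from the minimum at the reactant end of the path, on geometries from B3LYP-D3(BJ)/def2-SVP. This step's barrier is 83.0 kcal/mol at B3LYP-D3(BJ)/def2-SVP and 85.6 kcal/mol at ωB97M-V/def2-TZVP: it moves by +2.6 kcal/mol. The class's own record, 127 steps computed alike: a median move of +3.4 kcal/mol, eight of ten from +0.9 kcal/mol to +5.3 kcal/mol: this step lies inside that span. For a next step of this class computed alike, add the class's median to its barrier at B3LYP-D3(BJ)/def2-SVP and allow 2.5 kcal/mol either way for the barrier at ωB97M-V/def2-TZVP: it held in eight of ten or more of these steps. If nothing is added, this step's barrier at B3LYP-D3(BJ)/def2-SVP is 2.6 kcal/mol off the one at ωB97M-V/def2-TZVP; with the median added the sum reads 86.4 kcal/mol and misses by 0.8 kcal/mol: within the allowance. This step is itself among the 127 steps counted.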